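We have one ring on the board and two ways for it to come apart, and the two ways differ in the geometry of the alkene that comes out. Written for the E-alkene path the ring is `Cl[C:1]1=[CH:2][C@@H:4](c2ccccc2)[N:6]=[N:3][CH2:5]1`, and written for the Z-alkene path it is `Cl[C:1]1=[CH:2][C@H:4](c2ccccc2)[N:6]=[N:3][CH2:5]1`. These two drawings are mirror images, and either enantiomer of the ring can take either path. It is a ring of six atoms. Let us walk around it. C1 carries the chlorine and is double-bonded to C2. C2 joins C4, which carries the phenyl group. C4 joins N6, N6 is double-bonded to N3, N3 joins the methylene carbon C5, and C5 is bonded back to C1.

Here is the whole change for the E-alkene path: `Cl[C:1]1=[CH:2][C@@H:4](c2ccccc2)[N:6]=[N:3][CH2:5]1>>Cl[C:1](/[CH:2]=[CH:4]/c1ccccc1)=[CH2:5].[N:6]#[N:3]`. And here it is for the Z-alkene path: `Cl[C:1]1=[CH:2][C@H:4](c2ccccc2)[N:6]=[N:3][CH2:5]1>>Cl[C:1](/[CH:2]=[CH:4]\c1ccccc1)=[CH2:5].[N:6]#[N:3]`. Now we read off the bonds. C4-N6 breaks and C5-N3 breaks, and dinitrogen leaves. C1-C5 rises to a double bond, C4-C2 rises to a double bond, C2-C1 drops to a single bond, and N3-N6 rises to a triple bond. The list of bonds is the same on both paths, and the paths go by the names of their alkenes: the double bond between C4 and C2 comes out E on one and Z on the other.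

Three questions stand open. What lengths do C4-N6 and C5-N3 reach at each transition state? How high is each barrier? And what sets the two transition states apart?

We take the E-alkene path and look at its saddle point. The optimised structure has lengths of 1.91 Å for C4-N6 and 1.69 Å for C5-N3 at the E-alkene transition state. Now we turn to the Z-alkene path, where the computed saddle point has lengths of 1.95 Å for C4-N6 and 1.72 Å for C5-N3 at the Z-alkene transition state. For any talk of how a bond has changed, the bond orders are of Wiberg's kind, in the IAO basis, at B3LYP-D3(BJ)/def2-SVP. Looking along each path, the transition state is early in both paths.

We come to the heights, and what follows is electronic energy at ωB97M-V/def2-TZVP on geometries from B3LYP-D3(BJ)/def2-SVP in the gas phase wherever nothing else is named, with each barrier counted from the reactant at its lowest located minimum. Setting the two paths side by side on the board, from the Z-alkene path to the E-alkene path the barrier in electronic energy above the reactant at its lowest located minimum at ωB97M-V/def2-TZVP//B3LYP-D3(BJ)/def2-SVP in the gas phase goes down by 3.5 kcal/mol, from 13.7 kcal/mol to 10.2 kcal/mol. For the verdict of the calculation, the E-alkene path is favoured over the Z-alkene path, of the paths computed.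

What sets the two saddle points apart? We look at the bond to the carbon with the phenyl group, where C4-N6 at the Z-alkene transition state, 1.95 Å, is longer than that bond at the E-alkene transition state, 1.91 Å. For the remaining measures of the saddle points, the two paths are about the same in the C5-N3 distance, the mean share of their change in bond order that the two breaking bonds have made and the synchronicity, all at the transition state.

Next we go to the far side of each path, with the chlorinated diene and dinitrogen apart from each other. There, the reaction energy in electronic energy between the separate, relaxed molecules of the two sides at ωB97M-V/def2-TZVP//B3LYP-D3(BJ)/def2-SVP in the gas phase on the E-alkene path, -40.8 kcal/mol, is lower than that on the Z-alkene path, -36.2 kcal/mol.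

How far does the gap between the paths hang on the method? A last pair of barriers goes on the board. The barrier in electronic energy above the reactant at its lowest located minimum at B3LYP-D3(BJ)/def2-SVP in the gas phase on the Z-alkene path, 9.5 kcal/mol, is higher than that on the E-alkene path, 7.1 kcal/mol.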